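Bonds to make and break in `COC[CH2:4][C:3][O:8]C>>COC/[CH:4]=[CH:3]/[O:8]C`: H4-C3 forms and H4-C4 breaks. As drawn, from left to right, this step is a 1,2-shift of hydrogen in a singlet carbene.

Reactant to begin with. It is an open chain with no ring and no formal charge: a methyl group on O8, O8 on C3, C3 on C4, C4 on a methylene carbon, and that methylene carbon on a second methoxy oxygen. C3 is the carbene carbon. As drawn it has two neighbours, O8 and C4, and carries no hydrogen, which puts a methoxy group directly on the carbene centre. C4 has four neighbours: C3, the carbon of the methoxymethyl group, H4, and a second hydrogen that keeps its bond. The two hydrogens on C4 are alike as drawn, and the label H4 simply marks the one that changes partner. C3 and C4 are directly bonded, so H4 ends on the adjacent carbon of the chain. C4-C3 is single in the reactant and rises to a double bond. O8-C3 is drawn single on both sides. The methoxymethyl group on C4 and the methyl group on O8 keep all their bonds as drawn.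

The product is a neutral open-chain enol ether, new in it the H4-C3 bond and the C4-C3 double bond. C3 now bears the former H4 and the methoxy group of O8; C4 bears one hydrogen and the methoxymethyl group. The double bond is drawn trans, with those two groups on opposite sides.

Gas phase, electronic energies, barriers from the reactant at its lowest located minimum; the geometries come from B3LYP-D3(BJ)/def2-SVP. Between B3LYP-D3(BJ)/def2-SVP and ωB97M-V/def2-TZVP this step's barrier moves by +0.4 kcal/mol: from 22.3 kcal/mol to 22.7 kcal/mol. Over 117 steps of the class, computed alike, that change has a median of +0.8 kcal/mol; its middle eight tenths run from -0.7 kcal/mol to +2.2 kcal/mol: this step lies inside that span. What to allow for on a next step of this class computed alike: 1.5 kcal/mol around the barrier at B3LYP-D3(BJ)/def2-SVP with the class's median added, as in eight of ten or more of these steps. For this step the sum is 23.1 kcal/mol and the barrier at ωB97M-V/def2-TZVP 22.7 kcal/mol: 0.4 kcal/mol apart, within the allowance; taken as it is, the barrier at B3LYP-D3(BJ)/def2-SVP misses that at ωB97M-V/def2-TZVP by 0.4 kcal/mol; this step is one of the 117 steps counted.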